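`CN(C)C(=O)[C@@H:2]([CH3:3])[O:9][CH:6]=[O:4]>>CN(C)C(=O)[CH:2]=[CH2:3].[O:9]=[CH:6][OH:4]`

`COC(=O)[C@@H:2]([CH3:3])[O:9][CH:6]=[O:4]>>COC(=O)[CH:2]=[CH2:3].[O:9]=[CH:6][OH:4]`

One class holds both reactions shown: taken from left to right as drawn, either one is an ester pyrolysis (syn elimination of an acid from a carboxylic or carbonic ester).

The single change between the two structures: the carbonyl carbon on C2 bears a dimethylamino group in the 1-(dimethylcarbamoyl)ethyl member and a methoxy group in the 1-(methoxycarbonyl)ethyl member. Left-hand side of each reaction, one molecule: a formate ester, with O9 joining C6 to C2. C2 also carries C3, a methyl carbon with H3 among its hydrogens. Right-hand side, two molecules: formic acid, which holds C6, O4, O9 and H3, and an alkene with its double bond between C2 and C3, an amide in the 1-(dimethylcarbamoyl)ethyl member and a methyl ester in the 1-(methoxycarbonyl)ethyl member. The bond changes are the same in both reactions. H3-O4 is the new bond. H3-C3 and C2-O9 are gone. C3-C2 rises to a double bond, O9-C6 rises to a double bond, and C6-O4 drops to a single bond. Where the changed group sits: on both sides its carbonyl carbon is bonded to C2, an atom whose bonds change, and the amide nitrogen or the methoxy oxygen stands two bonds from C2. On the right-hand side the group belongs to the alkene.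

The reaction energies compared are electronic ones, for the gas phase; reactants and products keep the structures optimised at B3LYP-D3(BJ)/def2-SVP, at whichever level their energy is computed; right-hand side less left-hand side, taken between the separate, relaxed molecules of the two sides: that is either member's reaction energy; lower means further towards the negative; at 1.0 kcal/mol or less apart, two reaction energies are too close to call.

At M06-2X/def2-TZVP the 1-(dimethylcarbamoyl)ethyl member shows a reaction energy of 19.5 kcal/mol, the 1-(methoxycarbonyl)ethyl member one of 18.0 kcal/mol; the 1-(methoxycarbonyl)ethyl member's reaction energy is the lower of the two, by 1.5 kcal/mol.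

Taken at ωB97M-V/def2-TZVP, the reaction energy is 19.0 kcal/mol in the 1-(dimethylcarbamoyl)ethyl member's case and 17.6 kcal/mol in the 1-(methoxycarbonyl)ethyl member's: the 1-(methoxycarbonyl)ethyl member is lower in reaction energy by 1.4 kcal/mol.

Run the 1-(methoxycarbonyl)ethyl member's reaction forwards and the 1-(dimethylcarbamoyl)ethyl member's backwards, on paper: the energy of that exchange is the 1-(methoxycarbonyl)ethyl member's reaction energy less the 1-(dimethylcarbamoyl)ethyl member's.

The step from M06-2X/def2-TZVP to ωB97M-V/def2-TZVP changes the reaction energy of the 1-(dimethylcarbamoyl)ethyl member by -0.5 kcal/mol and that of the 1-(methoxycarbonyl)ethyl member by -0.4 kcal/mol; the difference between the two changes by 0.1 kcal/mol, from -1.5 kcal/mol to -1.4 kcal/mol.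

Within the class (153 counted pairs from 163 reactions), the median shift of a reaction energy is 0.3 kcal/mol in size, the median change of a difference 0.2 kcal/mol; eight in ten differences change by 0.6 kcal/mol or less; ranking is possible at M06-2X/def2-TZVP for 79 pairs: at ωB97M-V/def2-TZVP the ranking comes out the same in 71, opposite in none, too close to call in 8; this pair is part of that count.

If the pair is a new one of this class, the difference at M06-2X/def2-TZVP serves as the estimate at ωB97M-V/def2-TZVP, to within 0.6 kcal/mol eight times out of ten; the lower member stays the lower in 71 of 79 pairs that can be ranked; one reaction energy alone shifts by 0.3 kcal/mol in the median, more than the 0.2 kcal/mol of a difference but short of double; the counts compare one setting with the other and give no verdict on either level.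

This pair: a change of 0.1 kcal/mol in the difference, within the 0.6 kcal/mol that covers eight pairs in ten; and the 1-(methoxycarbonyl)ethyl member keeps the lower reaction energy from M06-2X/def2-TZVP to ωB97M-V/def2-TZVP.

How often such an estimate holds was counted on some computed cases of the class; for further cases it may hold less often.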